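`O=[C:5]=[CH:2]Br.FC(F)(F)c1cccc([CH:9]=[O:7])c1>>O=[C:5]1[C@H:2](Br)[C@@H:9](c2cccc(C(F)(F)F)c2)[O:7]1`

`O=[C:5]=[CH:2]F.FC(F)(F)c1cccc([CH:9]=[O:7])c1>>O=[C:5]1[C@@H:2](F)[C@H:9](c2cccc(C(F)(F)F)c2)[O:7]1`

One class holds both reactions shown: taken from left to right as drawn, either one is a [2+2] cycloaddition of a ketene with a carbonyl compound to a beta-lactone.

The bromo member and the fluoro member share one aldehyde on the left-hand side: a benzaldehyde with a trifluoromethyl group meta to the carbonyl. The labels run alike through both, with C9 as the aldehyde carbon and O7 as its oxygen. Beside the aldehyde stands the ketene, a separate molecule on the left-hand side of each member. Note the ketene labels: C5 is its central carbon, and C2 is its end carbon, which carries one hydrogen and the halogen.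

The right-hand side of each member is a single molecule, a beta-lactone with a four-membered ring. Two bonds are new there. C2-C9 forms between the ketene end carbon and the aldehyde carbon, and C5-O7 forms between the ketene central carbon and the aldehyde oxygen. The ring runs C5, C2, C9, O7 and back to C5. Two double bonds are gone: C2-C5 drops to a single bond, and C9-O7 drops to a single bond.

The one changed group is the halogen: bromine in the bromo member, fluorine in the fluoro member. On the left-hand side it sits on C2, directly on an atom whose bonds change. On the right-hand side it is still on C2, now a ring carbon bonded to C5 and C9.

The level B3LYP-D3(BJ)/def2-SVP and electronic energy are common to the four reaction energies; the same structures, those optimised in the gas phase, are used in both media; either member's reaction energy is a difference between the separate, relaxed molecules of the two sides: right-hand side less left-hand side; a difference of 1.0 kcal/mol or less is too close to call; above that, the lower reaction energy is the more negative or less positive one.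

For the reaction energy in the gas phase the calculation returns -31.7 kcal/mol for the bromo member and -39.7 kcal/mol for the fluoro member; the two differ by 8.0 kcal/mol, with the fluoro member the lower.

In a conductor-like polarizable continuum model of acetonitrile, -32.0 kcal/mol is computed as the reaction energy of the bromo member, -40.0 kcal/mol as that of the fluoro member, so that the fluoro member lies 8.0 kcal/mol lower.

The fluoro member's reaction energy less the bromo member's equals the energy of an exchange on paper, in which the fluoro member's reaction runs forwards and the bromo member's backwards.

The shifts from the gas phase to the conductor-like model of acetonitrile are -0.3 kcal/mol (the bromo member) and -0.3 kcal/mol (the fluoro member): the difference stays at -8.0 kcal/mol, the same to the tenth.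

The count for this class covers 461 pairs built from 357 reactions: by size, reaction energies shift by 0.5 kcal/mol in the median and differences change by 0.3 kcal/mol; eight in ten differences change by no more than 0.8 kcal/mol; 393 pairs can be ranked in the gas phase, and in the conductor-like model of acetonitrile the ranking is unchanged in 383, reversed in none and lost, as too close, in 10; that count includes this pair.

On a further pair from this class, estimate the difference in the conductor-like model of acetonitrile by the one in the gas phase; eight times out of ten the two lie within 0.8 kcal/mol; the lower member stays the lower in 383 of 393 pairs that can be ranked; one reaction energy alone shifts by 0.5 kcal/mol in the median, more than the 0.3 kcal/mol of a difference but short of double; the 0.8 kcal/mol reflects how the differences scatter, not how accurate the continuum model is.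

The rule holds exactly here: the difference is the same to the tenth at both settings; the ranking is the same both times: the fluoro member lies lower in the gas phase and in the conductor-like model of acetonitrile.

How often such an estimate holds was counted on some computed cases of the class; for further cases it may hold less often.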